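Notes to self, one step only. Start with what is drawn: `COC(=O)OC(C)(C)[C:3]#[CH:1].C1CO[BH:7]O1>>COC(=O)OC(C)(C)[C:3](=[CH2:1])[B:7]1OCCO1`. C1 is the terminal alkyne carbon and carries a single hydrogen. C3, the internal alkyne carbon, is joined to a carbon bearing two methyl groups and the oxygen of a methyl carbonate group. B7 carries H7 and two ring oxygens. That ring has five members, closed by two methylene carbons. The step drawn here, read from left to right, is a hydroboration of an alkyne by a free monomeric borane, boron and hydrogen adding to one side over four centres. Partner A is `[CH:1]#[C:3]C(C)(C)OC(=O)OC`, which bears C1 and C3, and partner B is `[BH:7]1OCCO1`, which bears B7 and H7.

Bookkeeping from the drawing: two bonds form, C3-B7 and C1-H7, and one breaks, B7-H7. C3-C1 is drawn triple in the reactant and double in the product. Boron ends up on C3, the carbon with the substituent, and H7 ends up on C1. Open questions for the saddle point: how long are these three bonds there, and how far has each one come? Which partner gives up charge? What does it cost to bend each partner into shape? How high is the climb, and where does the step end?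

A note on terms: by bond order is meant the Wiberg bond order in the IAO basis, by charge the IAO charge, at B3LYP-D3(BJ)/def2-SVP. The optimised saddle point, with a single imaginary frequency of 624i cm-1, has 1.78 Å for C3-B7 and 1.70 Å for C1-H7 and 1.27 Å for B7-H7 at the transition state. The path runs in one stage. Now the progress of each bond. C3-B7 stands at 54% of its change in bond order at the transition state, C1-H7 stands at 18% of its change in bond order, and B7-H7 stands at 31% of its change in bond order. Which new bond has come further? C3-B7 is further along than C1-H7 at the transition state: the bond order of C1-H7 at the transition state, 0.17, is smaller than that of C3-B7, 0.51. Where does the saddle point lie between the two ends? The three forming and breaking bonds have made 34% of their change in bond order on average at the transition state, and this is an early transition state.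

Which atoms carry the motion across the saddle point? Of the stretching of the three forming and breaking bonds in the imaginary mode, C1-H7 makes up 79%.

Next, the direction of charge flow. Partner A has given up 0.21 e of charge at the transition state, and partner B has taken up 0.21 e of charge at the transition state. At the terminal carbon the calculation has -0.20 e on C1 at the reactant end of the path, then -0.06 e on C1 at the transition state.

Before any energies, the setting, unless another is named: electronic energy, ωB97M-V/def2-TZVP//B3LYP-D3(BJ)/def2-SVP, the gas phase, with a barrier measured from the complex of the two partners. How high is the climb? It comes out as a barrier of 36.0 kcal/mol at ωB97M-V/def2-TZVP//B3LYP-D3(BJ)/def2-SVP in the gas phase, in electronic energy, above the complex of the two partners.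

Now the cost of bending each partner. The electronic distortion energy of partner A at B3LYP-D3(BJ)/def2-SVP in the gas phase, 8.0 kcal/mol, is smaller than that of partner B, 29.8 kcal/mol. For the full split, the 8.0 kcal/mol of electronic energy to distort partner A, the 29.8 kcal/mol of electronic energy to distort partner B and the electronic interaction energy of -12.5 kcal/mol between them add up to the barrier of 25.3 kcal/mol in electronic energy above the separated molecules at B3LYP-D3(BJ)/def2-SVP in the gas phase.

Last question: where does the step end? The path closes with a reaction energy of -42.3 kcal/mol at ωB97M-V/def2-TZVP//B3LYP-D3(BJ)/def2-SVP in the gas phase, in electronic energy, between the minima at the two ends of the path.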